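Two bonds have to be made in `O=[N+]([O-])/[CH:7]=[CH:1]/[CH:2]=[CH2:3].CCC(=O)[C:6](C)=[CH2:9]>>CCC(=O)[C@@:6]1(C)[C@H:7]([N+](=O)[O-])[CH:1]=[CH:2][CH2:3][CH2:9]1`: C3-C9 and C7-C6. C1-C7 drops to a single bond, as do C3-C2 and C9-C6, and C2-C1 rises to a double bond. The nitro group stands on C7, and C6 carries a methyl group and the propanoyl group. C7 and C3 are the ends of the four-carbon chain, C6 and C9 are the two carbons of the partner's double bond, so the product holds a new ring of six atoms: C6, C7, C1, C2, C3 and C9. The step drawn here, read from left to right, is a Diels-Alder reaction.

The saddle point and the minima on both sides were optimised at B3LYP-D3(BJ)/def2-SVP. At the saddle point the reacting atoms form a ring of six atoms, and its shape is exo, with the propanoyl carbonyl group s-cis to the C9-C6 double bond. Every other level named below is a single point on those geometries. How high is the barrier of this step, what is the energy between its two sides, and how far do these numbers differ from level to level?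

Here the energies begin, and what follows is electronic energy at B3LYP-D3(BJ)/def2-SVP in the gas phase, with each barrier counted from the separated molecules, wherever nothing else is named. The calculation finds a barrier that comes to 6.8 kcal/mol above the separated molecules, in electronic energy at B3LYP-D3(BJ)/def2-SVP in the gas phase. For the two sides of the step it has a reaction energy of -43.6 kcal/mol between the separate, relaxed molecules of the two sides, in electronic energy at B3LYP-D3(BJ)/def2-SVP in the gas phase. Each shift below is counted from that barrier.

Start with B3LYP/def2-SVP, whose basis set is the geometry's own. On those geometries it yields a barrier that comes to 19.3 kcal/mol above the separated molecules, in electronic energy at B3LYP/def2-SVP//B3LYP-D3(BJ)/def2-SVP in the gas phase. Its counterpart for the two sides is a reaction energy of -31.9 kcal/mol between the separate, relaxed molecules of the two sides, in electronic energy at B3LYP/def2-SVP//B3LYP-D3(BJ)/def2-SVP in the gas phase. From B3LYP-D3(BJ)/def2-SVP to B3LYP/def2-SVP//B3LYP-D3(BJ)/def2-SVP the barrier, counted from the separated molecules, rises by 12.5 kcal/mol; both barriers are in electronic energy in the gas phase.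

Functional and basis set are both others in PBE0-D3(BJ)/def2-TZVP. On the same geometries it yields a barrier that comes to 9.9 kcal/mol above the separated molecules, in electronic energy at PBE0-D3(BJ)/def2-TZVP//B3LYP-D3(BJ)/def2-SVP in the gas phase. For the two sides it has a reaction energy of -45.8 kcal/mol between the separate, relaxed molecules of the two sides, in electronic energy at PBE0-D3(BJ)/def2-TZVP//B3LYP-D3(BJ)/def2-SVP in the gas phase. From B3LYP-D3(BJ)/def2-SVP to PBE0-D3(BJ)/def2-TZVP//B3LYP-D3(BJ)/def2-SVP the barrier, counted from the separated molecules, rises by 3.1 kcal/mol; both barriers are in electronic energy in the gas phase.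

What of M06-2X/6-311+G(d,p)? The calculation there comes to a barrier that comes to 12.0 kcal/mol above the separated molecules, in electronic energy at M06-2X/6-311+G(d,p)//B3LYP-D3(BJ)/def2-SVP in the gas phase. Between the two sides stands a reaction energy of -46.4 kcal/mol between the separate, relaxed molecules of the two sides, in electronic energy at M06-2X/6-311+G(d,p)//B3LYP-D3(BJ)/def2-SVP in the gas phase. From B3LYP-D3(BJ)/def2-SVP to M06-2X/6-311+G(d,p)//B3LYP-D3(BJ)/def2-SVP the barrier, counted from the separated molecules, rises by 5.2 kcal/mol; both barriers are in electronic energy in the gas phase.

One functional with two basis sets closes the series, ωB97X-D/def2-SVP and then ωB97X-D/def2-TZVP. With the first basis set, on those geometries, the calculation yields a barrier that comes to 11.3 kcal/mol above the separated molecules, in electronic energy at ωB97X-D/def2-SVP//B3LYP-D3(BJ)/def2-SVP in the gas phase. The two sides are then separated by a reaction energy of -52.1 kcal/mol between the separate, relaxed molecules of the two sides, in electronic energy at ωB97X-D/def2-SVP//B3LYP-D3(BJ)/def2-SVP in the gas phase. From B3LYP-D3(BJ)/def2-SVP to ωB97X-D/def2-SVP//B3LYP-D3(BJ)/def2-SVP the barrier, counted from the separated molecules, rises by 4.5 kcal/mol; both barriers are in electronic energy in the gas phase. With the second basis set the calculation arrives at a barrier that comes to 16.2 kcal/mol above the separated molecules, in electronic energy at ωB97X-D/def2-TZVP//B3LYP-D3(BJ)/def2-SVP in the gas phase. For the two sides it has a reaction energy of -43.1 kcal/mol between the separate, relaxed molecules of the two sides, in electronic energy at ωB97X-D/def2-TZVP//B3LYP-D3(BJ)/def2-SVP in the gas phase. From B3LYP-D3(BJ)/def2-SVP to ωB97X-D/def2-TZVP//B3LYP-D3(BJ)/def2-SVP the barrier, counted from the separated molecules, rises by 9.4 kcal/mol; both barriers are in electronic energy in the gas phase.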